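The forecaster has the structures, the bonds that change, the level and the medium in front of it. It has no number of the calculation, neither a length nor an energy. Let us stand where it stands and draw the step on the board: `[H]/N=[CH:9]\[N:7](N)/[CH:6]=[N:3]/[H]>>[H]/N=[CH:9]\[NH:3]/[CH:6]=[N:7]/N`.

We read the left side first. C9 carries a doubly bonded nitrogen with its hydrogen and is bonded to N7. N7 also bears the amino group and is joined to C6, and C6 is doubly bonded to N3. On the right side C9 sits on N3, and the double bond from C6 now goes to N7. Four bonds change. C9-N3 forms and N7-C9 breaks. N7-C6 rises to a double bond, and C6-N3 drops to a single bond. The atoms C9, N7, C6 and N3 form a ring of four atoms at the transition state.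

From these structures the forecaster pictured C9 moving from N7 across to N3. It reasoned that N3 would attack C9 and that N7 would let C9 go as the double bond moved over. It expected reactant and product to lie close in energy and C9 to bridge the two nitrogens almost symmetrically. The transition state should then be central. The four-membered geometry should force both partial bonds to be long, and the forming bond should be marginally longer than the breaking one. The forecaster reasoned that a trigonal carbon should accept the incoming nitrogen into a roughly tetrahedral arrangement, and it expected that to keep the barrier beneath that of a shift of a saturated carbon. From four-membered shifts with a nitrogen partner it guessed a figure for the barrier.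

Before we write an energy on the board, a word on how we count: barriers are counted from the minimum at the reactant end of the path; unless something else is named they are given in electronic energy, in the gas phase, at ωB97M-V/def2-TZVP//B3LYP-D3(BJ)/def2-SVP. Now the outline of the profile. The path has a single stage. For the height of the climb, the calculation gives a 51.0 kcal/mol barrier in electronic energy above the minimum at the reactant end of the path at ωB97M-V/def2-TZVP//B3LYP-D3(BJ)/def2-SVP in the gas phase. The blind forecast of 32.0 kcal/mol for the barrier in electronic energy above the minimum at the reactant end of the path at ωB97M-V/def2-TZVP//B3LYP-D3(BJ)/def2-SVP in the gas phase was 19.0 kcal/mol too low. Beside it on the board goes a reaction energy in electronic energy between the minima at the two ends of the path at ωB97M-V/def2-TZVP//B3LYP-D3(BJ)/def2-SVP in the gas phase that comes to 1.0 kcal/mol.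

We turn to the new bond. The optimised structures have a C9-N3 distance of 1.39 Å at the product end of the path and a C9-N3 distance of 1.80 Å at the transition state. The forecast of 2.00 Å for C9-N3 was 0.20 Å too long. The bond that goes comes next, with an N7-C9 distance of 1.41 Å at the reactant end of the path and an N7-C9 distance of 1.81 Å at the transition state. The forecast of 1.95 Å for N7-C9 was 0.14 Å too long, which counts as a hit. C9-N3 at the transition state, 1.80 Å, and N7-C9, 1.81 Å, are about the same.

Lengths alone leave us asking how far each bond has come, and for that we need a measure: bond orders are Wiberg bond orders in the IAO basis and charges are IAO charges, at B3LYP-D3(BJ)/def2-SVP. The saddle point carries a bond order of 0.54 for C9-N3 at the transition state and a bond order of 0.52 for N7-C9. The other two ring bonds stand at a bond order of 1.44 for N7-C6 and a bond order of 1.50 for C6-N3. The charges go up on the board in pairs. For the nitrogen that receives the carbon we write a charge of -0.49 e on N3 at the reactant end of the path and a charge of -0.41 e on N3 at the transition state. For the nitrogen that releases it we write a charge of -0.08 e on N7 at the reactant end of the path and a charge of -0.18 e on N7 at the transition state. The migrating carbon has a charge of 0.10 e on C9 at the reactant end of the path and a charge of 0.15 e on C9 at the transition state.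

How far along the path does the saddle point stand? C9-N3 has made 47% of its change in bond order, and N7-C9 has made 51% of its change in bond order. On average the two forming and breaking bonds stand at 49% of their change in bond order. The blind forecast that the transition state would be central holds: the saddle point is central.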